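`C/[N:5]=[N+:4](\C)[N-:7]C(=O)C(F)(F)F.C[C:1]#[CH:2]>>C[N:5]1[N:4](C)[N:7](C(=O)C(F)(F)F)[CH:2]=[C:1]1C`

`C/[N:5]=[N+:4](\C)[N-:7]C(=O)C(F)(F)F.FC(F)[C:1]#[CH:2]>>C[N:5]1[N:4](C)[N:7](C(=O)C(F)(F)F)[CH:2]=[C:1]1C(F)F`

Each of the two reactions drawn here, read from left to right, is a 1,3-dipolar cycloaddition of an azimine to an alkyne.

The azimine partner is the same in the methyl member and in the difluoromethyl member: a chain of three nitrogens, N5, N4 and N7. N5 carries a methyl group and is double-bonded to N4. N4 carries the formal plus charge and a methyl group of its own. N7 carries the formal minus charge and a trifluoroacetyl group. The other partner in each member is a terminal alkyne, with C1 triple-bonded to C2 and a single hydrogen on C2.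

The bond changes are shared as well. Two bonds form, N5-C1 and N7-C2, and they tie the two ends of the nitrogen chain to the two alkyne carbons. No bond breaks. N5-N4 drops to a single bond, and C1-C2 drops to a double bond.

The one group that changes is the substituent on C1: a methyl group in the methyl member, a difluoromethyl group in the difluoromethyl member. It sits directly on a reacting atom: C1 is one end of the new bond N5-C1. The two fluorines stand on the carbon attached to C1.

Each product is a neutral five-membered ring made of N5, N4, N7, C2 and C1. Its three nitrogens stand in a row, each with the substituent it had in the azimine, and the double bond lies between C1 and C2. C2 keeps its hydrogen, and C1 keeps its group.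

Gaps of 1.0 kcal/mol or less are left uncalled; either member's barrier starts from the separated molecules; the kind of energy and the medium stay the same throughout: electronic energy, in the gas phase; the geometries come from B3LYP-D3(BJ)/def2-SVP for both levels.

The methyl member's barrier stands at 8.3 kcal/mol and the difluoromethyl member's at 2.7 kcal/mol at B3LYP-D3(BJ)/def2-SVP; between the two lies a gap of 5.6 kcal/mol, the difluoromethyl member being the lower.

At ωB97M-V/def2-TZVP one finds a barrier of 14.6 kcal/mol for the methyl member and of 9.2 kcal/mol for the difluoromethyl member; between the two lies a gap of 5.4 kcal/mol, the difluoromethyl member being the lower.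

Set against B3LYP-D3(BJ)/def2-SVP, ωB97M-V/def2-TZVP moves the methyl member's barrier by +6.3 kcal/mol and the difluoromethyl member's by +6.5 kcal/mol; the difluoromethyl member's barrier less the methyl member's makes a gap of -5.6 kcal/mol before the change and of -5.4 kcal/mol after, a move of 0.2 kcal/mol.

Over 354 counted pairs, made of 297 reactions of this class, the median size of a barrier's move is 6.0 kcal/mol, that of a gap's move 0.5 kcal/mol; 1.6 kcal/mol or less is the move of eight gaps in ten; of the 213 pairs whose gap is called at B3LYP-D3(BJ)/def2-SVP, the order at ωB97M-V/def2-TZVP is the same in 187, the reverse in 1 and too close to call in 25; this pair is among those counted.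

When a further pair of the class is taken up, the gap at B3LYP-D3(BJ)/def2-SVP carries over to ωB97M-V/def2-TZVP as it is, within 1.6 kcal/mol in eight cases of ten; against a gap's 0.5 kcal/mol, a barrier's own median move is 6.0 kcal/mol: twice as much or more; the 1.6 kcal/mol comes from the spread of the gaps' moves and says nothing of the error of either level.

Worked on this pair: a move of 0.2 kcal/mol, within the allowance of 1.6 kcal/mol; the difluoromethyl member has the lower barrier at B3LYP-D3(BJ)/def2-SVP and at ωB97M-V/def2-TZVP alike: the order holds.

How often such an estimate holds was counted on some computed cases of the class; for further cases it may hold less often.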